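A: The bonds at stake stand in `C[C@@H:5]1[O:7][CH:2]=[C:4]1c1ncco1>>C/[CH:5]=[C:4](/c1ncco1)[CH:2]=[O:7]`. O7-C5 breaks, O7-C2 rises to a double bond, C4-C5 rises to a double bond, and C2-C4 drops to a single bond.

B: Read me the reactant before we go on. What does the ring look like?

A: The reactant has a four-membered ring with one oxygen in it. Its atoms are C5, O7, C2 and C4. C5 carries the methyl group, and C4 carries a second ring, five-membered, with nitrogen and oxygen in it. In the product the four-membered ring is gone: C2 and O7 make the carbonyl group of an aldehyde, and C4 and C5 make a carbon-carbon double bond, with the five-membered ring still on C4 and the methyl group still on C5.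

B: So one bond breaks, and no pair of atoms that was apart becomes bonded.

A: The step drawn here, read from left to right, is a four-electron ring opening of a 2H-oxete.

B: Then the questions. How high is the saddle point between these two structures, and from where is that height counted? What happens to the number when the level changes on the same geometries? And where does the step end?

A: For the energies, what follows is electronic energy at ωB97M-V/def2-TZVP on geometries from B3LYP-D3(BJ)/def2-SVP in the gas phase wherever nothing else is named, with each barrier counted from the reactant at its lowest located minimum. The calculation finds, for this step, a barrier in electronic energy above the reactant at its lowest located minimum at ωB97M-V/def2-TZVP//B3LYP-D3(BJ)/def2-SVP in the gas phase that comes to 31.4 kcal/mol.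

B: Is there a second place to begin the count?

A: There is: the end of the path itself. From that end the computed climb is a barrier in electronic energy above the minimum at the reactant end of the path at ωB97M-V/def2-TZVP//B3LYP-D3(BJ)/def2-SVP in the gas phase that comes to 30.5 kcal/mol.

B: Now keep the geometries and change the level. What does each one give?

A: The barrier in electronic energy above the reactant at its lowest located minimum in the gas phase, always with the saddle point and the minima on both sides as optimised at B3LYP-D3(BJ)/def2-SVP, comes to 28.2 kcal/mol at B3LYP-D3(BJ)/def2-SVP, 33.8 kcal/mol at M06-2X/6-311+G(d,p), 32.3 kcal/mol at PBE0-D3(BJ)/def2-SVP, 31.2 kcal/mol at PBE0-D3(BJ)/def2-TZVP and 31.4 kcal/mol at ωB97M-V/def2-TZVP.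

B: Set them against the level of the geometries, one at a time.

A: Set against B3LYP-D3(BJ)/def2-SVP, M06-2X/6-311+G(d,p)//B3LYP-D3(BJ)/def2-SVP raises the barrier, counted from the reactant at its lowest located minimum, by 5.6 kcal/mol, both in electronic energy in the gas phase.

B: The next one?

A: Set against B3LYP-D3(BJ)/def2-SVP, PBE0-D3(BJ)/def2-SVP//B3LYP-D3(BJ)/def2-SVP raises the barrier, counted from the reactant at its lowest located minimum, by 4.1 kcal/mol, both in electronic energy in the gas phase.

B: And the same functional with the other basis set?

A: Set against B3LYP-D3(BJ)/def2-SVP, PBE0-D3(BJ)/def2-TZVP//B3LYP-D3(BJ)/def2-SVP raises the barrier, counted from the reactant at its lowest located minimum, by 3.0 kcal/mol, both in electronic energy in the gas phase.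

B: Where does the step lead?

A: The calculation has a -24.1 kcal/mol reaction energy in electronic energy between the minima at the two ends of the path at B3LYP-D3(BJ)/def2-SVP in the gas phase. The computed path ends with a -20.4 kcal/mol reaction energy in electronic energy between the minima at the two ends of the path at ωB97M-V/def2-TZVP//B3LYP-D3(BJ)/def2-SVP in the gas phase.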